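Start with the three-nitrogen partner, `C/[N:1]=[N+:6](\C)[N-:2]C(=O)C(F)(F)F`. N1 carries a methyl group, the central N6 carries another, and N2 carries the trifluoroacetyl group. The alkene partner is `C1CC1[CH:8]=[CH2:7]` in one member and `C[CH:8]=[CH2:7]` in the other. In both, C7 is a bare methylene end, and C8 carries the group that varies: cyclopropyl or methyl. Drawn out, the cyclopropyl reaction is `C/[N:1]=[N+:6](\C)[N-:2]C(=O)C(F)(F)F.C1CC1[CH:8]=[CH2:7]>>C[N:1]1[N:6](C)[N:2](C(=O)C(F)(F)F)[CH2:7][C@H:8]1C1CC1`. N1-C8 and N2-C7 are the new bonds. In the same step, N1-N6 drops to a single bond and C8-C7 drops to a single bond. The change in structure sits directly on C8, one of the atoms that takes up a new bond.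

From the structures, the forecaster reasoned that both alkenes would be weakly electron-rich. It reasoned that the bent bonds of cyclopropyl would support the partial positive charge forming at C8 a little more strongly than a methyl group could. The somewhat larger cyclopropyl group should carry a penalty, and its better donating ability should roughly offset that penalty. The forecaster expected the cyclopropyl barrier to be a touch lower. Any difference should be small, and the forecaster concluded that the two barriers would be the same.

Energies are given in electronic energy at ωB97M-V/def2-TZVP//B3LYP-D3(BJ)/def2-SVP in the gas phase, unless something else is named, and a barrier is counted from the separated molecules. The blind forecast that the two barriers would come out about the same does not hold: the barrier in electronic energy above the separated molecules at ωB97M-V/def2-TZVP//B3LYP-D3(BJ)/def2-SVP in the gas phase for the cyclopropyl member, 13.0 kcal/mol, is lower than that for the methyl member, 15.0 kcal/mol. The blind forecast of 0.6 kcal/mol for the gap between the two barriers in electronic energy above the separated molecules at ωB97M-V/def2-TZVP//B3LYP-D3(BJ)/def2-SVP in the gas phase came out 1.4 kcal/mol too small. With the methyl group swapped for cyclopropyl on C8, the barrier in electronic energy above the separated molecules at ωB97M-V/def2-TZVP//B3LYP-D3(BJ)/def2-SVP in the gas phase of the cyclopropyl member lies 2.0 kcal/mol below that of the methyl member.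

Now to the two transition states, each of endo shape. Bond orders are Wiberg bond orders in the IAO basis and charges are IAO charges, at B3LYP-D3(BJ)/def2-SVP. The varied group stands on C8. The bond to look at next is N1-C8, and then N2-C7 at the methylene end. The two members are about the same in the N1-C8 distance, the charge on N1, the charge on N2, the charge on C8 and the charge on C7, all at the transition state. For N2-C7, the cyclopropyl member shows an N2-C7 distance of 2.07 Å at the transition state of the cyclopropyl member, and the methyl member shows an N2-C7 distance of 2.10 Å at the transition state of the methyl member. Turning to how evenly the two new bonds develop, at the transition state of the cyclopropyl member, N1-C8 and N2-C7 are about equally far along, and N1-C8 and N2-C7 are about equally far along at the transition state of the methyl member. As for the position of each saddle point along its path, the transition state of the cyclopropyl member is central, and the transition state of the methyl member is early.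

Both reactions end in the closed ring, and the reaction energy in electronic energy between the separate, relaxed molecules of the two sides at ωB97M-V/def2-TZVP//B3LYP-D3(BJ)/def2-SVP in the gas phase for the cyclopropyl member, -44.4 kcal/mol, is higher than that for the methyl member, -45.6 kcal/mol. Last, for the same two transition states, the barrier in electronic energy above the separated molecules at B3LYP-D3(BJ)/def2-SVP in the gas phase for the cyclopropyl member, 4.1 kcal/mol, is lower than that for the methyl member, 6.2 kcal/mol.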